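In `C/[CH:8]=[C:5](\N)C[CH:4](O)[CH:1]=O>>C[CH:8]([CH:1]=O)[C:5]1(N)C[CH:4]1O` the carbon-carbon double bond runs between C8, which carries a methyl group and a hydrogen, and C5, which carries an amino group and a methylene carbon. That methylene carbon links C5 to C4, which carries a hydroxyl group, a hydrogen and C1, the carbon of an aldehyde group. The steps of one class all share one pattern of changing bonds between the same elements; in this step two carbon-carbon bonds form, a carbon-carbon bond breaks and a carbon-carbon double bond becomes a single bond; the members are steps that start from one molecule, taken from a public data set and computed anew. In the steps of one class the same bonds change and the same ones share an atom; the members have at most 10 non-hydrogen atoms. The reactant is an open chain of six carbon atoms, with the aldehyde group at one end and the methyl group at the other. Its C4-C1 bond breaks, and the aldehyde group comes off C4. The new C1-C8 bond places that group on C8, and C5-C8 drops to a single bond. The new C4-C5 bond joins the two carbons on either side of the methylene carbon. The product is a cyclopropane: a three-membered ring of C4, C5 and the methylene carbon, with the amino group on C5 and the hydroxyl group on C4, and with C8, now bearing the aldehyde group, as a side chain on C5. At the saddle point the reacting atoms C1, C4, C5 and C8 form a ring of four atoms. In this class one molecule passes through the saddle point; level, geometries and harmonic frequencies: B3LYP-D3(BJ)/def2-SVP, gas phase; both barriers count from the minimum at the reactant end of the path. Vibrations keep half a quantum each even at absolute zero: the zero-point energy; its change on the way to the saddle point goes into the barrier. The electronic barrier of this step, 51.1 kcal/mol, becomes 50.2 kcal/mol with zero-point energy: the correction amounts to -0.9 kcal/mol. Counted over 257 of the class's steps, the correction has a median of -2.0 kcal/mol; the middle four fifths reach from -3.1 kcal/mol to -1.3 kcal/mol; the step told here lies over that range. To estimate a further step of this class, take 2.0 kcal/mol off its electronic barrier and expect to be within 1.1 kcal/mol, as for at least four in five counted steps. For this step the median correction gives 49.1 kcal/mol, the computed barrier 50.2 kcal/mol: a gap of 1.1 kcal/mol, inside the margin; the margin is the longer of that range's two sides from the median, so a step beyond the end nearer the median can still lie inside it.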